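The case discussed here is the step `[H]/N=[C:1](/[N:4]=[CH:8]\[CH3:7])[CH:5](C)C>>C[CH2:5]C.N=[C:1]=[N:4][CH:8]=[CH2:7]`. The forecaster thought of a retro-ene fragmentation through a ring of six reacting atoms. The drawing lets one name those atoms: C5, C1, N4, C8, C7 and H7. C5 is the central carbon of the isopropyl group on C1, and C7 is the methyl carbon on C8, which is double-bonded to N4. Across the step C5-C1 breaks, C7-H7 breaks and C5-H7 forms. C7-C8 rises to a double bond, C8-N4 drops to a single bond, and C1-N4 rises to a double bond.

The forecaster reasoned that one concerted event would have to substantially break a strong carbon-carbon sigma bond and a strong aliphatic carbon-hydrogen bond. Compensation should come only from the new pi bonds and the new carbon-hydrogen bond. The forecaster judged such a cleavage to be intrinsically demanding. It reasoned that N4 in the ring and the cumulated product should lower the cost somewhat. The secondary carbon C5 was thought to tolerate partial radical or carbanion-like character reasonably well. The forecaster mistakenly argued that the methyl hydrogen on C7 was unactivated, though it is alpha to the C8-N4 double bond, and from that premise it concluded that the hydrogen transfer would stay expensive. From these considerations the forecaster inferred a figure for the barrier. For the geometry, the forecaster pictured C5-C1 stretched beyond a normal single bond but not yet severed. The forecaster expected C5-H7 to stand roughly midway in its transfer. The forecaster reasoned that bond breaking and bond making would be fairly evenly shared, and it concluded that the transition state should stand centrally along the path.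

The calculation can now be set beside each of these items in turn. For all the energies that come, the level is ωB97M-V/def2-TZVP//B3LYP-D3(BJ)/def2-SVP in the gas phase and the energies are given in electronic energy, unless something else is named; a barrier is counted from the minimum at the reactant end of the path. The optimised structure of the transition state has a single imaginary frequency of 1230i cm-1, and the path has a single stage. As for the atoms that move, C5-H7 makes up 52% of the stretching of the three forming and breaking bonds in the imaginary mode, and C7-H7 makes up 47% of the stretching of the three forming and breaking bonds in the imaginary mode. C5-C1 makes up 1% of the stretching of the three forming and breaking bonds in the imaginary mode.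

How high is the step? The calculation gives an 85.9 kcal/mol barrier in electronic energy above the minimum at the reactant end of the path at ωB97M-V/def2-TZVP//B3LYP-D3(BJ)/def2-SVP in the gas phase. The blind forecast of 48.0 kcal/mol for the barrier in electronic energy above the minimum at the reactant end of the path at ωB97M-V/def2-TZVP//B3LYP-D3(BJ)/def2-SVP in the gas phase came out 37.9 kcal/mol too low. Next comes a reaction energy in electronic energy between the minima at the two ends of the path at ωB97M-V/def2-TZVP//B3LYP-D3(BJ)/def2-SVP in the gas phase that comes to 21.9 kcal/mol.

How far has the carbon-carbon bond opened? The path begins with a C5-C1 distance of 1.53 Å at the reactant end of the path, and the transition state has a C5-C1 distance of 2.44 Å at the transition state. The forecast of 2.15 Å for C5-C1 came out 0.29 Å too short. The bond that the hydrogen is making comes next: the product end of the path has a C5-H7 distance of 1.10 Å at the product end of the path, and the transition state has a C5-H7 distance of 1.56 Å at the transition state. The forecast of 1.45 Å for C5-H7 came out 0.11 Å too short. The third bond runs from a C7-H7 distance of 1.10 Å at the reactant end of the path to a C7-H7 distance of 1.30 Å at the transition state.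

What remains is the look of the transition state. For the bonding, charges are IAO charges and bond orders are Wiberg bond orders in the IAO basis, at B3LYP-D3(BJ)/def2-SVP. The three forming and breaking bonds carry a bond order of 0.34 for C5-H7 at the transition state, a bond order of 0.55 for C7-H7 and a bond order of 0.30 for C5-C1. Along the chain of C7, C8, N4 and C1, the calculation has a bond order of 1.31 for C7-C8, a bond order of 1.44 for C8-N4 and a bond order of 1.52 for C1-N4. Set against the ends of the path, C5-H7 has covered 36% of the way to its product bond order, and C7-H7 has covered 42% of the way to its product bond order. C5-C1 has covered 69% of the way to its product bond order. On average the three forming and breaking bonds stand at 49% of their change in bond order. The ring of reacting atoms shows a synchronicity of 0.79 at the transition state. The blind forecast that the transition state would be central holds: this is a central transition state.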